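`COC(=O)[C@:1]12C[C@](C)(C(C)=O)[C@H:3]([CH:5]=[N:4]1)[N:2]=[N:6]2`

Read the drawing for what sits at the reacting atoms: C1 carries a methyl ester group and C3 a hydrogen, while the quaternary carbon next to C3 carries a methyl group and an acetyl group, and a methylene group joins that carbon to C1: `COC(=O)[C@:1]12C[C@](C)(C(C)=O)[C@H:3]([CH:5]=[N:4]1)[N:2]=[N:6]2>>COC(=O)[C:1]1=[N:4][CH:5]=[CH:3][C@@](C)(C(C)=O)C1.[N:2]#[N:6]`. As drawn, from left to right, this step is a retro-Diels-Alder loss of dinitrogen from the bicyclic adduct of an azine and an alkene. The reactant `COC(=O)[C@:1]12C[C@](C)(C(C)=O)[C@H:3]([CH:5]=[N:4]1)[N:2]=[N:6]2` is a neutral bicycle with C1 and C3 as its bridgeheads. Three bridges of two atoms each run between them: the methylene group with the quaternary carbon, then N4 and C5 joined by a double bond, then N6 and N2 joined by a double bond. Any two of these bridges make up a six-membered ring. C1 is bonded to N4, N6, the ester carbon and the methylene carbon, and C3 to N2, C5, the quaternary carbon and its hydrogen. Two bonds break, C1-N6 and N2-C3, and the bridge of N6 and N2 leaves as dinitrogen, `[N:2]#[N:6]`, where N6-N2 rises to a triple bond. In the bridge of N4 and C5, C1-N4 rises to a double bond, C5-N4 drops to a single bond, and C3-C5 rises to a double bond. The other product, `COC(=O)[C:1]1=[N:4][CH:5]=[CH:3][C@@](C)(C(C)=O)C1`, is a six-membered ring with no bridge left: C1 is now an imine carbon bearing the ester group, and C3 an alkene carbon bearing its hydrogen. On geometries from B3LYP-D3(BJ)/def2-SVP throughout: electronic energies in the gas phase, with barriers from the reactant at its lowest located minimum. At B3LYP-D3(BJ)/def2-SVP this step's barrier is 6.7 kcal/mol, at B3LYP-D3(BJ)/def2-TZVP 6.1 kcal/mol: a move by -0.6 kcal/mol. Among the 376 steps of its class computed alike the median move is -1.3 kcal/mol; between -1.5 kcal/mol and -1.1 kcal/mol lie eight of ten: this step lies over the upper end of that span. What carries over to a next step computed alike is the barrier at B3LYP-D3(BJ)/def2-SVP plus the class's median, with an allowance of 0.2 kcal/mol, as an estimate of the barrier at B3LYP-D3(BJ)/def2-TZVP: eight of ten or more of the counted steps lay inside. Taken as it is, this step's barrier at B3LYP-D3(BJ)/def2-SVP misses the one at B3LYP-D3(BJ)/def2-TZVP by 0.6 kcal/mol; the sum with the median, 5.4 kcal/mol, is 0.7 kcal/mol off, outside the allowance; here the barrier at B3LYP-D3(BJ)/def2-SVP taken as it is lies nearer than the sum. This step is one of the 376 steps counted.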